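What does this one triol molecule do when it splits into three fragments, and how high is its barrier?

Let us start from the drawing, `O[CH2:8][CH:3](O)[CH2:7][OH:1]>>[O:1]=[CH2:7].[H][H].O/[CH:8]=[CH:3]\O`, where each of the three carbons of the reactant carries a hydroxyl group. The steps of one class all share one pattern of changing bonds between the same elements; in this step a hydrogen-hydrogen bond forms, a carbon-carbon bond breaks, a carbon-hydrogen bond breaks, a hydrogen-oxygen bond breaks, a carbon-carbon single bond becomes a double bond and a carbon-oxygen single bond becomes a double bond; the members are steps that start from one molecule, taken from two public data sets and computed anew. In the steps of one class the same bonds change and the same ones share an atom; the members have at most 8 non-hydrogen atoms.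

The reactant is an open chain: C8 is joined to C3, and C3 is joined to C7. C8 is a methylene end bearing its hydroxyl group and, as one of its two hydrogens, H8. C3, the middle carbon, bears a hydroxyl group and one hydrogen. C7 is the other methylene end, and its hydroxyl group is O1-H1. The two hydrogens that meet stand at opposite ends of the chain, H8 on carbon and H1 on oxygen. Three bonds break: C3-C7, C8-H8 and O1-H1. One bond forms: H8-H1, which gives the hydrogen molecule `[H][H]`. C7-O1 rises to a double bond, which gives formaldehyde, `[CH2:7]=[O:1]`. C8-C3 rises to a double bond in `O/[CH:8]=[CH:3]\O`, where C8 and C3 each now bear one hydrogen and one hydroxyl group, the two hydroxyl groups drawn on the same side of that double bond. At the saddle point the reacting atoms H8, C8, C3, C7, O1 and H1 form a ring of six atoms.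

In this class one molecule passes through the saddle point; level, geometries and harmonic frequencies: B3LYP-D3(BJ)/def2-SVP, gas phase; both barriers count from the minimum at the reactant end of the path. To the electronic barrier is added the change in zero-point energy, the energy that a molecule's vibrations keep even at absolute zero. With zero-point energy the barrier of this step reads 72.7 kcal/mol, in electronic energy 80.2 kcal/mol: they differ by the correction, -7.5 kcal/mol. Four in five of 41 counted steps of the class show a correction from -8.4 kcal/mol to -6.2 kcal/mol, median -7.3 kcal/mol; this step's correction lies inside that range. A margin of 1.1 kcal/mol around the electronic barrier less 7.3 kcal/mol took in at least four in five of these steps: keep it for a further step. Tried on this step: 80.2 kcal/mol with 7.3 kcal/mol taken off comes to 72.9 kcal/mol; the calculation gives 72.7 kcal/mol: 0.2 kcal/mol off, inside the margin. With the geometries unchanged, a better level, ωB97M-V/def2-TZVP, gives this step an electronic barrier of 92.0 kcal/mol.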